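We begin with the bonds in `C[Si](C)(C)/[C:2](=[CH:9]/[CH-:10][N+:7](C)=[CH2:3])[CH3:4]>>C[Si](C)(C)[C:2](/[CH:9]=[CH:10]\[N:7](C)[CH3:3])=[CH2:4]`: H4-C3 forms and H4-C4 breaks. H4 starts on C4, a methyl carbon bonded to C2, and C2 also carries the trimethylsilyl group. C3 is the methylene carbon on N7. Along the chain between them, C4-C2 rises to a double bond, C2-C9 drops to a single bond, C9-C10 rises to a double bond and N7-C3 drops to a single bond. The reactant as drawn has a formal positive charge on N7 and a formal negative charge on C10, and the product as drawn carries no formal charges.

As drawn, from left to right, this step is a [1,6] shift of hydrogen from a methyl group, cis to the dipole on the far carbon of the vinyl group, to the methylene end of a vinyl azomethine ylide, giving an N-methyl-1-aminodiene.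

Now we ask how high this step is. Which number do we write on the board when we say "the barrier"? In which kind of energy do we quote it, and from which point do we count it? Throughout, the level is ωB97M-V/def2-TZVP//B3LYP-D3(BJ)/def2-SVP in the gas phase, the energies are given in electronic energy and a barrier is counted from the reactant at its lowest located minimum, unless something else is named. The saddle point then carries an 8.0 kcal/mol barrier at ωB97M-V/def2-TZVP//B3LYP-D3(BJ)/def2-SVP in the gas phase, in electronic energy, above the reactant at its lowest located minimum.

We take the bare electronic energy as our base and walk through the other kinds of energy in turn. Zero-point energy is the next entry, and here we write down a 6.1 kcal/mol barrier at ωB97M-V/def2-TZVP//B3LYP-D3(BJ)/def2-SVP in the gas phase, in electronic energy with zero-point energy, above the reactant at its lowest located minimum. Going from electronic energy to electronic energy with zero-point energy at B3LYP-D3(BJ)/def2-SVP in the gas phase lowers the barrier, counted from the reactant at its lowest located minimum, by 1.9 kcal/mol.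

The enthalpy of activation is the difference in enthalpy between the saddle point and the reactant, which is the electronic energy difference with zero-point and thermal energy included. In enthalpy the step shows a 5.2 kcal/mol barrier at ωB97M-V/def2-TZVP//B3LYP-D3(BJ)/def2-SVP in the gas phase, in enthalpy, above the reactant at its lowest located minimum. Going from electronic energy to enthalpy at B3LYP-D3(BJ)/def2-SVP in the gas phase lowers the barrier, counted from the reactant at its lowest located minimum, by 2.8 kcal/mol.

Free energy is next on the board, and the harmonic treatment gives a 7.2 kcal/mol barrier at ωB97M-V/def2-TZVP//B3LYP-D3(BJ)/def2-SVP in the gas phase, in free energy (harmonic, 1 atm), above the reactant at its lowest located minimum. Going from electronic energy to free energy (harmonic, 1 atm) at B3LYP-D3(BJ)/def2-SVP in the gas phase moves the barrier, counted from the reactant at its lowest located minimum, by 0.8 kcal/mol: the two values count as about the same. The treatment of the low modes is our next question, and the step has a 7.0 kcal/mol barrier at ωB97M-V/def2-TZVP//B3LYP-D3(BJ)/def2-SVP in the gas phase, in free energy (low modes after Grimme, 1 atm), above the reactant at its lowest located minimum. Going from electronic energy to free energy (low modes after Grimme, 1 atm) at B3LYP-D3(BJ)/def2-SVP in the gas phase moves the barrier, counted from the reactant at its lowest located minimum, by 1.0 kcal/mol: the two values count as about the same. What about the standard state? The harmonic treatment gives a 7.2 kcal/mol barrier at ωB97M-V/def2-TZVP//B3LYP-D3(BJ)/def2-SVP in the gas phase, in free energy (harmonic, 1 M), above the reactant at its lowest located minimum. With the low modes after Grimme, we write a 7.0 kcal/mol barrier at ωB97M-V/def2-TZVP//B3LYP-D3(BJ)/def2-SVP in the gas phase, in free energy (low modes after Grimme, 1 M), above the reactant at its lowest located minimum.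

Now the starting point. All of these numbers start from the reactant at its lowest located minimum. The minimum at the reactant end of the path is a starting point of its own, and in electronic energy the saddle point has a 6.4 kcal/mol barrier at ωB97M-V/def2-TZVP//B3LYP-D3(BJ)/def2-SVP in the gas phase, in electronic energy, above the minimum at the reactant end of the path.

Where does the step lead? The step shows a -24.8 kcal/mol reaction energy at ωB97M-V/def2-TZVP//B3LYP-D3(BJ)/def2-SVP in the gas phase, in electronic energy, between the minima at the two ends of the path. The calculation gives a -21.0 kcal/mol reaction energy at B3LYP-D3(BJ)/def2-SVP in the gas phase, in electronic energy, between the minima at the two ends of the path.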